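Notes to self on one step, structures before anything else: `[CH:7]#[N+:2][NH-:9].c1coc(C[C:6]#[CH:1])n1>>c1coc(C[c:6]2[nH:9][n:2][cH:7][cH:1]2)n1`. The partner `[CH:7]#[N+:2][NH-:9]` is a chain of three heavy atoms. C7 carries one hydrogen and is triply bonded to N2, which bears the formal plus charge, and N9 on the far side of N2 carries one hydrogen and the formal minus charge. The partner `[CH:1]#[C:6]Cc1ncco1` has a triple bond between C1 and C6. C1 is the chain end and carries one hydrogen. C6 carries a methylene group, and that group leads to a five-membered ring holding one oxygen and one nitrogen, attached at the ring carbon between those two atoms. Two bonds form, C7-C1 and N9-C6, so a new ring closes through C6, N9, N2, C7 and C1. The oxygen-containing ring stays as drawn, and the methylene group ends up on C6, next to the N9 that keeps its hydrogen.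

As drawn, from left to right, this step is a 1,3-dipolar cycloaddition of a nitrile imine to an alkyne.

At the saddle point the reacting atoms form a ring of five atoms. That saddle point and the minima on both sides were optimised at B3LYP-D3(BJ)/def2-SVP, and each further level here is a single point on those geometries. How high is the barrier, and how far does its number differ from level to level? What about the reaction energy?

The setting, unless another is named: electronic energy, B3LYP-D3(BJ)/def2-SVP, the gas phase, with a barrier measured from the separated molecules. The starting values are a barrier that comes to 2.1 kcal/mol above the separated molecules, in electronic energy at B3LYP-D3(BJ)/def2-SVP in the gas phase and a -115.0 kcal/mol reaction energy between the separate, relaxed molecules of the two sides, in electronic energy at B3LYP-D3(BJ)/def2-SVP in the gas phase.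

Now only the basis set changes. The step has a barrier that comes to 6.0 kcal/mol above the separated molecules, in electronic energy at B3LYP-D3(BJ)/def2-TZVP//B3LYP-D3(BJ)/def2-SVP in the gas phase, along with a -105.8 kcal/mol reaction energy between the separate, relaxed molecules of the two sides, in electronic energy at B3LYP-D3(BJ)/def2-TZVP//B3LYP-D3(BJ)/def2-SVP in the gas phase. In electronic energy in the gas phase, the change from B3LYP-D3(BJ)/def2-SVP to B3LYP-D3(BJ)/def2-TZVP//B3LYP-D3(BJ)/def2-SVP raises the barrier, counted from the separated molecules, by 3.9 kcal/mol.

The next single point changes functional and basis set at once. Here the calculation has a barrier that comes to 6.3 kcal/mol above the separated molecules, in electronic energy at M06-2X/6-311+G(d,p)//B3LYP-D3(BJ)/def2-SVP in the gas phase, along with a -113.8 kcal/mol reaction energy between the separate, relaxed molecules of the two sides, in electronic energy at M06-2X/6-311+G(d,p)//B3LYP-D3(BJ)/def2-SVP in the gas phase. In electronic energy in the gas phase, the change from B3LYP-D3(BJ)/def2-SVP to M06-2X/6-311+G(d,p)//B3LYP-D3(BJ)/def2-SVP raises the barrier, counted from the separated molecules, by 4.2 kcal/mol.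

Another functional comes next, again with a new basis set. The step now shows a barrier that comes to 7.0 kcal/mol above the separated molecules, in electronic energy at ωB97M-V/def2-TZVP//B3LYP-D3(BJ)/def2-SVP in the gas phase and a -114.8 kcal/mol reaction energy between the separate, relaxed molecules of the two sides, in electronic energy at ωB97M-V/def2-TZVP//B3LYP-D3(BJ)/def2-SVP in the gas phase. In electronic energy in the gas phase, the change from B3LYP-D3(BJ)/def2-SVP to ωB97M-V/def2-TZVP//B3LYP-D3(BJ)/def2-SVP raises the barrier, counted from the separated molecules, by 4.9 kcal/mol.

Then one more functional, taken with two basis sets in turn. The entry with the new basis set has a barrier that comes to 4.8 kcal/mol above the separated molecules, in electronic energy at PBE0-D3(BJ)/def2-TZVP//B3LYP-D3(BJ)/def2-SVP in the gas phase and a -118.4 kcal/mol reaction energy between the separate, relaxed molecules of the two sides, in electronic energy at PBE0-D3(BJ)/def2-TZVP//B3LYP-D3(BJ)/def2-SVP in the gas phase. In electronic energy in the gas phase, the change from B3LYP-D3(BJ)/def2-SVP to PBE0-D3(BJ)/def2-TZVP//B3LYP-D3(BJ)/def2-SVP raises the barrier, counted from the separated molecules, by 2.7 kcal/mol.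

Now its partner level, PBE0-D3(BJ)/def2-SVP, which keeps the basis set of the optimisation. The whole step comes out as a -126.2 kcal/mol reaction energy between the separate, relaxed molecules of the two sides, in electronic energy at PBE0-D3(BJ)/def2-SVP//B3LYP-D3(BJ)/def2-SVP in the gas phase. In electronic energy in the gas phase, the change from B3LYP-D3(BJ)/def2-SVP to PBE0-D3(BJ)/def2-SVP//B3LYP-D3(BJ)/def2-SVP moves the barrier, counted from the separated molecules, by 0.6 kcal/mol: the two values count as about the same. How high is the saddle point above the separated molecules, and how high above the complex? This entry has a barrier that comes to 1.5 kcal/mol above the separated molecules, in electronic energy at PBE0-D3(BJ)/def2-SVP//B3LYP-D3(BJ)/def2-SVP in the gas phase, and a barrier that comes to 10.8 kcal/mol above the complex of the two partners, in electronic energy at PBE0-D3(BJ)/def2-SVP//B3LYP-D3(BJ)/def2-SVP in the gas phase. One caution: in a basis of this size each partner borrows the other's basis functions once the two are close, which lowers the complex and the transition state by a few kcal/mol against the separated molecules (basis-set superposition).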